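The bonds we have to make and break stand in `CC[C@@H:6](C=O)[CH2:7][O:4][CH:1]=[O:5]>>CC[C:6](C=O)=[CH2:7].[O:4]=[CH:1][OH:5]`: H6-O5 forms, while H6-C6 and C7-O4 break. As drawn, from left to right, this step is an ester pyrolysis (syn elimination of an acid from a carboxylic or carbonic ester).

Let us read the drawing slowly. C6 carries H6, an ethyl group, the non-reacting carbonyl group and C7. C7 is a methylene carbon joined to O4, and O4 leads on to C1, the carbon of the ester group, which is double-bonded to O5. So O5 takes H6 from C6. C6-C7 rises to a double bond, O4-C1 rises to a double bond, and C1-O5 drops to a single bond. On the right we are left with `C=C(C=O)CC` and `O=CO`.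

At the saddle point the reacting atoms form a ring of six atoms, and the shape is s-cis: the non-reacting carbonyl group on C6 has its oxygen on the same side of its bond to C6 as the forming double bond C6-C7. We have that saddle point and the minima on both sides optimised at B3LYP-D3(BJ)/def2-SVP, and every other level here is a single point on those geometries. Two questions stay open on the board. How high is the barrier at the geometry's own level? And what does each single point do to that number?

Unless something else is named, barriers are counted from the reactant at its lowest located minimum and given in electronic energy, in the gas phase, at B3LYP-D3(BJ)/def2-SVP. Shifts first. We begin with B3LYP-D3(BJ)/6-31G(d). In the calculation, set against B3LYP-D3(BJ)/def2-SVP, B3LYP-D3(BJ)/6-31G(d)//B3LYP-D3(BJ)/def2-SVP raises the barrier, counted from the reactant at its lowest located minimum, by 3.0 kcal/mol; both barriers are in electronic energy in the gas phase. Then we turn to B3LYP-D3(BJ)/def2-TZVP. For this second single point, the calculation has it that set against B3LYP-D3(BJ)/def2-SVP, B3LYP-D3(BJ)/def2-TZVP//B3LYP-D3(BJ)/def2-SVP moves the barrier, counted from the reactant at its lowest located minimum, by 0.0 kcal/mol: the two values count as about the same; both barriers are in electronic energy in the gas phase.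

Now the barriers themselves, with the geometry's own level at the head of the same order. As computed, on the geometries optimised at B3LYP-D3(BJ)/def2-SVP, the saddle point's and those of the minima on both sides, the barrier in electronic energy above the reactant at its lowest located minimum in the gas phase comes to 40.3 kcal/mol at B3LYP-D3(BJ)/def2-SVP, 43.3 kcal/mol at B3LYP-D3(BJ)/6-31G(d) and 40.3 kcal/mol at B3LYP-D3(BJ)/def2-TZVP.

Our last question is what separates the two sides of the step. We start with a reaction energy of 14.1 kcal/mol between the separate, relaxed molecules of the two sides, in electronic energy at B3LYP-D3(BJ)/def2-SVP in the gas phase. Next comes a reaction energy of 16.7 kcal/mol between the separate, relaxed molecules of the two sides, in electronic energy at B3LYP-D3(BJ)/6-31G(d)//B3LYP-D3(BJ)/def2-SVP in the gas phase. Then we write down a reaction energy of 8.7 kcal/mol between the separate, relaxed molecules of the two sides, in electronic energy at B3LYP-D3(BJ)/def2-TZVP//B3LYP-D3(BJ)/def2-SVP in the gas phase.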